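Notes on this one, structures in front of me: `CC(C)(C)[C:9](=[CH2:4])[CH2:6][N+:7](C)(C)[O-:8]>>CC(C)(C)[C:9]([CH2:4][O:8][N:7](C)C)=[CH2:6]`. Groups on and next to the reacting atoms: C9 carries a tert-butyl group, and its other two bonds go to carbon, a double bond to the methylene end C4 and a single bond to the methylene C6. C6 is bonded to N7, the positively charged nitrogen, which also bears two methyl groups and O8. O8 bears the negative charge and has no other bond partner. Neither molecule contains a ring. As drawn, from left to right, this step is a [2,3]-Meisenheimer rearrangement of an allylic amine oxide.

Reading the reactant atom by atom: C4, C9, C6, N7 and O8 lie in an open chain in that order, with C4 and O8 as its two ends. Formal charges stand on two neighbouring atoms, plus on N7 and minus on O8, and the molecule is neutral overall. Each of C4 and C6 carries two hydrogens, and C9 carries none.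

Now the bonds, all within this one step. C4-O8 forms, joining the two ends of the chain. C6-N7 breaks. C9-C6 rises to a double bond, and C4-C9 drops to a single bond. That is one bond made, one bond lost and two bonds changing order. The tert-butyl group stays on C9, the two methyl groups stay on N7, and the nitrogen-oxygen bond is drawn on both sides.

What is new in the product `[CH2:6]=[C:9]([CH2:4][O:8][N:7](C)C)C(C)(C)C`: C4 now bears O8, C6 is now the methylene end of the double bond, and N7 now has three bonds, to two methyl groups and O8. The formal charges are gone, and O8 bridges C4 and N7.

Counted from the reactant at its lowest located minimum; in this class one molecule passes through the saddle point; all at B3LYP-D3(BJ)/def2-SVP, geometries and harmonic frequencies too, as an ideal gas at 298.15 K and 1 atm. From electronic to Gibbs free energy a barrier adds three changes: zero-point energy, thermal enthalpy, and entropy times minus the temperature. The barrier goes from 14.3 kcal/mol in electronic energy to 12.0 kcal/mol in free energy: by -2.3 kcal/mol. One molecule keeps its translation and nearly all its rotation: the entropy term alone comes to -0.3 kcal/mol. In the 33 reactions counted for this class the median correction is -0.9 kcal/mol, four in five from -1.8 kcal/mol to -0.3 kcal/mol; here it lies under that range. For a further reaction of the class: its electronic barrier less 0.9 kcal/mol, margin 0.9 kcal/mol: enough in at least four of five counted reactions. What the median correction gives here, 13.4 kcal/mol, misses the computed 12.0 kcal/mol by 1.4 kcal/mol: outside the margin. B3LYP-D3(BJ)/def2-SVP puts this step's electronic barrier too low: on the same geometries ωB97M-V/def2-TZVP gives 23.9 kcal/mol.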